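Partner A is `N#CC[N:4]=[N+:2]=[N-:6]`, which bears N2, N4 and N6, and partner B is `[CH2:1]=[CH:9]N(C)C(C)=O`, which bears C1 and C9. The three nitrogens stand in a row, N4 to N2 to N6. N4 carries a methylene group that bears a cyano group, and N6 is the free end of the chain. In the other molecule C9 and C1 share a double bond. C9 carries a nitrogen that also holds a methyl and an acetyl group, and C1 is a bare methylene end.

Which bonds have to change? N4-C9 forms and N6-C1 forms, so a five-membered ring closes in the product `CC(=O)N(C)[C@H:9]1[CH2:1][N:6]=[N:2][N:4]1CC#N`. No bond is broken, and C9-C1 and N4-N2 each drop to a single bond.

Which end should close sooner? The forecaster reasoned that the amide nitrogen on C9 pushes electron density toward C1, and it reasoned that the acetyl group only tempers this push. The forecaster thought that the cyanomethyl group makes the azide a better taker of electrons, mainly at N6. N6 was therefore expected to reach for C1 while N4 would close onto C9 afterwards, at a greater distance. For the barrier, the forecaster pictured a matched pair that should react more easily than a plain alkyl azide with a simple alkene, yet less easily than one with a strongly pushed enamine.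

How does the saddle point look? Its reacting atoms form a ring of five, and in the optimised structure N6-C1 at the transition state, 2.06 Å, is shorter than N4-C9, 2.26 Å. On the contact at the substituted nitrogen: the blind forecast of 2.35 Å for N4-C9 at the transition state was 0.09 Å too long, which counts as a hit. The forecast of 2.05 Å for N6-C1 was 0.01 Å too short, which counts as a hit.

How far has each bond come? Here bond orders are Wiberg bond orders in the IAO basis and charges are IAO charges, at B3LYP-D3(BJ)/def2-SVP. By that count N6-C1 has covered 42% of the way to its product bond order at the transition state, while N4-C9 has covered 27% of the way to its product bond order. As to the sequence, along the path N4-C9 lags behind N6-C1. The blind forecast that N6-C1 would be further along than N4-C9 at the transition state holds: at the transition state, N6-C1 is further along than N4-C9.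

Which molecule gives electrons? In the calculation partner B has given up 0.18 e of charge at the transition state.

How high is the climb? For what comes now, energies are given in electronic energy with zero-point energy at B3LYP-D3(BJ)/def2-TZVP//B3LYP-D3(BJ)/def2-SVP in the gas phase, unless something else is named, and a barrier is counted from the separated molecules. The calculation finds a barrier in electronic energy with zero-point energy above the separated molecules at B3LYP-D3(BJ)/def2-TZVP//B3LYP-D3(BJ)/def2-SVP in the gas phase that comes to 12.6 kcal/mol. Set against this number, the blind forecast of 19.0 kcal/mol for the barrier in electronic energy with zero-point energy above the separated molecules at B3LYP-D3(BJ)/def2-TZVP//B3LYP-D3(BJ)/def2-SVP in the gas phase was 6.4 kcal/mol too high.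

Where does the step end? The ring closure arrives at a reaction energy of -20.0 kcal/mol in electronic energy with zero-point energy between the separate, relaxed molecules of the two sides at B3LYP-D3(BJ)/def2-TZVP//B3LYP-D3(BJ)/def2-SVP in the gas phase. For steps of this kind the more reliable ωB97M-V/def2-TZVP puts the reaction energy about 10 kcal/mol lower than B3LYP-D3(BJ)/def2-TZVP does, which would make it about -30 kcal/mol with zero-point energy for this step.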